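`O=c1o[cH:9][cH:3][cH:2][c:5]1F.c1coc([C:6]#[CH:4])n1>>O=C1O[C@@H:9]2[CH:3]=[CH:2][C@@:5]1(F)[CH:4]=[C:6]2c1ncco1`

`O=c1o[cH:9][cH:3][cH:2][c:5]1F.[CH:4]#[CH:6]>>O=C1O[C@H:9]2[CH:3]=[CH:2][C@:5]1(F)[CH:4]=[CH:6]2`

Read from left to right, both reactions drawn here are of one class: each is a Diels-Alder reaction of a 2-pyrone with an alkyne.

Same in the oxazol-2-yl member and the hydrogen member: the diene partner, one fluorinated pyrone. Its six-membered ring runs from the carbonyl carbon to the ring oxygen, then through C9, C3, C2 and C5, and C5 is bonded to the carbonyl carbon. C9 sits on the ring oxygen, C5 carries the fluorine, and C9, C3 and C2 each carry a hydrogen. The diene ends are C9 and C5. The other partner is an alkyne in both, with C4 triple-bonded to C6 and a hydrogen on C4.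

Two bonds form: C5-C4 and C9-C6. No bond breaks. C3-C9 drops to a single bond, C5-C2 drops to a single bond, C2-C3 rises to a double bond, and C4-C6 drops to a double bond.

The one change is the group on C6. In the oxazol-2-yl member it is a five-membered ring holding an oxygen and a nitrogen, joined to C6 through the ring carbon between those two atoms. In the hydrogen member it is a plain hydrogen, and the partner is acetylene. Either way the group stands directly on a reacting atom, one that gains a new bond to C9.

Both products are bridged bicyclic lactones. C9 and C5 are the bridgeheads, linked by three two-atom bridges: the ring oxygen with the carbonyl carbon, C3 with C2, and C4 with C6. The fluorine stays on C5, and the varied group stays on C6.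

Which barrier is the lower is said only for gaps over 1.0 kcal/mol; the two barriers have one kind of zero: the separated molecules; both levels are asked on one set of geometries, optimised at B3LYP-D3(BJ)/def2-SVP; electronic energy and the gas phase hold for every barrier here.

At B3LYP-D3(BJ)/def2-SVP the calculation gives 12.9 kcal/mol for the oxazol-2-yl member and 17.4 kcal/mol for the hydrogen member; the gap is 4.5 kcal/mol, and the lower barrier is the oxazol-2-yl member's.

At B3LYP-D3(BJ)/def2-TZVP one finds a barrier of 16.7 kcal/mol for the oxazol-2-yl member and of 20.5 kcal/mol for the hydrogen member; between the two lies a gap of 3.8 kcal/mol, the oxazol-2-yl member being the lower.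

The barriers move by +3.8 kcal/mol for the oxazol-2-yl member and by +3.1 kcal/mol for the hydrogen member between B3LYP-D3(BJ)/def2-SVP and B3LYP-D3(BJ)/def2-TZVP; the hydrogen member's barrier less the oxazol-2-yl member's makes a gap of +4.5 kcal/mol before the change and of +3.8 kcal/mol after, a move of 0.7 kcal/mol.

For the 533 pairs counted in this class, which 315 reactions make up, a gap moves by 0.5 kcal/mol in the median where a barrier moves by 3.7 kcal/mol (sizes alone), and by 1.0 kcal/mol or less in eight pairs of ten; the order that is called at B3LYP-D3(BJ)/def2-SVP, in 344 pairs, stands at B3LYP-D3(BJ)/def2-TZVP in 296, is turned round in none and is too close to call in 48; this pair is one of those counted.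

If a further pair of this class is in question, take the gap at B3LYP-D3(BJ)/def2-SVP as the estimate of the gap at B3LYP-D3(BJ)/def2-TZVP, usually to within 1.0 kcal/mol; a barrier by itself moves by 3.7 kcal/mol in the median, at least twice as far as a gap (0.5 kcal/mol); how true either level is lies outside these numbers.

With 0.7 kcal/mol, the move of this pair's gap lies within the 1.0 kcal/mol that eight of ten keep; the oxazol-2-yl member has the lower barrier at B3LYP-D3(BJ)/def2-SVP and at B3LYP-D3(BJ)/def2-TZVP alike: the order holds.

How often such an estimate holds was counted on some computed cases of the class; for further cases it may hold less often.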